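`N[c:3]1[cH:2][cH:4][cH:1][n:8]1[CH3:7]`

In the reactant, the ring nitrogen N8 carries a methyl group, C7, and the ring carbon next to it, C3, carries an amino group. The step is drawn as `N[c:3]1[cH:2][cH:4][cH:1][n:8]1[CH3:7]>>N[C@:3]1([CH3:7])[CH:2]=[CH:4][CH:1]=[N:8]1`. The ring has five atoms, N8, C3, C2, C4 and C1, with N8 joined to both C3 and C1, and the drawn reactant is an aromatic ring. The amino group stays on C3 on both sides of the arrow, and the ring stays closed. What moves is the methyl group: the C7-N8 bond breaks and a new bond C7-C3 forms, so the methyl group passes to the neighbouring ring atom. In the drawn product, C3 is a saturated, stereogenic carbon bound to four different groups: the methyl group, the amino group, N8 and C2. Around the ring, N8-C1 and C4-C2 each rise to a double bond, while C2-C3 and C1-C4 each drop to a single bond.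

From these structures one would expect a costly step. The forecaster reasoned that the ring would give up its aromatic character and that the product would lie above the reactant. It pictured C7 bound partly to both N8 and C3 in a bridging arrangement that should be poorly stabilised. The forecaster argued that the electrons of the breaking bond would have to be shared across a narrow angle. It thought that the amino group should help a little, but that this help could not make up for what the ring would give up. The forecaster reasoned that a product lying above the reactant should give a late transition state. It expected C7-N8 to change before C7-C3 along the path. The forecaster assumed a single stage through one transition state, with no intermediate.

Along the path, the two bonds to watch are C7-N8 and C7-C3, each by its length and its bond order. For these numbers, the bond orders are of Wiberg's kind, in the IAO basis. Throughout, energies are given in electronic energy at B3LYP-D3(BJ)/def2-SVP in the gas phase, unless something else is named, and a barrier is counted from the minimum at the reactant end of the path.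

On the way up, the atom to look at is the methyl carbon with its two partners: at 23% of the stretch of the path in which the bonds change the electronic energy at B3LYP-D3(BJ)/def2-SVP in the gas phase is 45.6 kcal/mol above the minimum at the reactant end of the path, with C7-C3 at 2.16 Å (bond order 0.09), C7-N8 at 1.74 Å (0.82). Where on this stretch does the transition state lie? The transition state comes at 50% of the stretch of the path in which the bonds change. The calculation puts the climb to that saddle point at a 60.5 kcal/mol barrier in electronic energy above the minimum at the reactant end of the path at B3LYP-D3(BJ)/def2-SVP in the gas phase. Beside this stands a 58.7 kcal/mol barrier in electronic energy above the minimum at the reactant end of the path at ωB97M-V/def2-TZVP//B3LYP-D3(BJ)/def2-SVP in the gas phase. On the height of the pass, the blind forecast of 58.0 kcal/mol for the barrier in electronic energy above the minimum at the reactant end of the path at B3LYP-D3(BJ)/def2-SVP in the gas phase lies 2.5 kcal/mol under the calculated value. For the place of the saddle point on the path, the blind forecast that the transition state would be late does not hold: judged by how far the bond changes have come, the transition state is central.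

What, then, of the two bonds at the methyl carbon, taken one at a time? Each can be placed on the same stretch: C7-N8 is half changed at 46% of the stretch of the path in which the bonds change, and C7-C3 is half changed at 56% of that stretch. As to the sequence, the blind forecast that C7-N8 would change before C7-C3 along the path has the numbers leaning in its favour: they put C7-N8 ahead, though not by enough on every measure for a firm call. The forecast that the path would run in one stage holds: along the path the bonds change in one stage.

Beyond the saddle point, the methyl carbon is again the atom to look at: at 97% of the stretch of the path in which the bonds change the electronic energy at B3LYP-D3(BJ)/def2-SVP in the gas phase is 32.1 kcal/mol above the minimum at the reactant end of the path, with C7-C3 at 1.66 Å (bond order 0.89), C7-N8 at 2.22 Å (0.04). The point at 97% of that stretch is not the path's end: its energy stands 15.3 kcal/mol above the minimum at the product end of the path. The step as a whole has a reaction energy in electronic energy between the minima at the two ends of the path at B3LYP-D3(BJ)/def2-SVP in the gas phase that comes to 16.8 kcal/mol.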